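Trace the reaction `CN(C)C(=O)[C:2]#[N+:6][N-:9]C.C1C[C:8](=[O:7])C1>>CN(C)C(=O)[C:2]1=[N:6][N:9](C)[C:8]2(CCC2)[O:7]1` along its path from the reactant end to the product end, and give the position and the height of its transition state.

At the reactant end the drawing shows two separate molecules. In the first, C2 is triple-bonded to N6, N6 holds a positive formal charge and is singly bonded to N9, and N9 holds a negative formal charge. C2 also bears the dimethylamide group, joined through its carbonyl carbon, and N9 bears a methyl group. In the second molecule, C8 is the carbonyl carbon of a four-membered ring and is double-bonded to O7.

The step drawn here, read from left to right, is a 1,3-dipolar cycloaddition of a nitrile imine to a carbonyl group.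

The two ends of the chain, C2 and N9, meet the two atoms of the carbonyl group: O7 goes to C2 and C8 goes to N9. Two bonds form, C2-O7 and N9-C8. They close a five-membered ring of C2, N6, N9, C8 and O7, and C8 then belongs to this ring and to the four-membered ring at once, as `CN(C)C(=O)[C:2]1=[N:6][N:9](C)[C:8]2(CCC2)[O:7]1` shows. The product as drawn holds no formal charges. In it O7-C8 drops to a single bond, and C2-N6 is drawn double, where the left side has it triple.

For the energies that come next, unless something else is named, an energy here is an electronic energy at B3LYP-D3(BJ)/def2-SVP in the gas phase and a barrier is counted from the complex of the two partners. For the bonds, the bond orders are of Wiberg's kind, in the IAO basis and the charges are IAO charges.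

The atoms to look at along the path are the pairs C2 with O7 and N9 with C8. Once 25% of the stretch of the path in which the bonds change lies behind, the electronic energy at B3LYP-D3(BJ)/def2-SVP in the gas phase has come to 10.9 kcal/mol above the complex of the two partners; C2-O7 measures 2.36 Å (bond order 0.09), N9-C8 measures 2.27 Å (0.18).

Where on the path does the transition state lie? The transition state lies at 47% of the stretch of the path in which the bonds change.

How high does it stand? The calculation gives a 14.3 kcal/mol barrier at B3LYP-D3(BJ)/def2-SVP in the gas phase, in electronic energy, above the complex of the two partners. Next to that barrier stands a 15.8 kcal/mol barrier at ωB97M-V/def2-TZVP//B3LYP-D3(BJ)/def2-SVP in the gas phase, in electronic energy, above the complex of the two partners.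

How far have the two forming bonds come at the transition state? At the transition state the two forming bonds stand, on average, at 32% of their change in bond order; under 40% counts as early and over 60% as late, so it is early; the per cent of the stretch measures something else, the place on the way. The path has a single stage.

The pairs C2-O7 and N9-C8 come up again at the next point. Once 75% of the stretch of the path in which the bonds change lies behind, the electronic energy at B3LYP-D3(BJ)/def2-SVP in the gas phase has come to 0.3 kcal/mol above the complex of the two partners; C2-O7 measures 1.81 Å (bond order 0.65), N9-C8 measures 1.69 Å (0.78).

From the point at 75% of that stretch the energy has 34.5 kcal/mol yet to fall to the minimum at the product end of the path. The step has a reaction energy of -34.2 kcal/mol at B3LYP-D3(BJ)/def2-SVP in the gas phase, in electronic energy, between the minima at the two ends of the path.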